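`CC[C@@:1]1(c2cc(F)cc(F)c2)[CH2:9][C:5](=O)[O:3]1>>CC[C:1](c1cc(F)cc(F)c1)=[CH2:9].O=[C:5]=[O:3]`

`CC[C@:1]1(c2ccc(F)cc2)[CH2:9][C:5](=O)[O:3]1>>CC[C:1](c1ccc(F)cc1)=[CH2:9].O=[C:5]=[O:3]`

The two reactions drawn here belong to one class: read from left to right, each is a loss of carbon dioxide from a beta-lactone ([2+2] cycloreversion to an alkene).

In the 3,5-difluorophenyl member and the 4-fluorophenyl member alike, the skeleton that reacts is the same. Each reactant holds a four-membered lactone ring, made up of three carbon atoms and one oxygen atom. Around that ring the atoms run C1, C9, C5, O3 and back to C1. C1 is a quaternary carbon: it bears an ethyl group and an aromatic ring besides its two ring bonds. C9 is a methylene group between C1 and C5. C5 is the carbonyl carbon, and O3 is the ring oxygen that joins C5 to C1. Two bonds break, C9-C5 and C1-O3. The C9-C1 bond rises to a double bond, and the O3-C5 bond rises to a double bond. The products of each reaction are carbon dioxide, built from C5, O3 and the carbonyl oxygen, and a terminal alkene, in which C1 carries the ethyl group and the aromatic ring and C9 is the methylene end. The one group that is changed is the aromatic ring on C1, an atom whose bond to O3 breaks. In the 3,5-difluorophenyl member this ring has two fluorine atoms, both meta to the bond to C1; in the 4-fluorophenyl member it has one fluorine atom, para to that bond. The ring is joined directly to a reacting atom, and the fluorine atoms stand on ring carbons that belong to no bond that changes.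

Gaps of 1.0 kcal/mol or less are left uncalled; both members' barriers are counted from the reactant at its lowest located minimum; every barrier below is an electronic energy in the gas phase; each structure is the one optimised at B3LYP-D3(BJ)/def2-SVP, whatever the level of its energy. The barriers at B3LYP-D3(BJ)/def2-SVP are 34.0 kcal/mol for the 3,5-difluorophenyl member and 31.1 kcal/mol for the 4-fluorophenyl member; the gap is 2.9 kcal/mol, and the lower barrier is the 4-fluorophenyl member's. At B3LYP-D3(BJ)/def2-TZVP, the 3,5-difluorophenyl member has a barrier of 30.1 kcal/mol and the 4-fluorophenyl member one of 27.2 kcal/mol: the 4-fluorophenyl member has the lower barrier, by 2.9 kcal/mol. With the change of level the 3,5-difluorophenyl member's barrier moves by -3.9 kcal/mol and the 4-fluorophenyl member's by -3.9 kcal/mol; the gap, the 4-fluorophenyl member's barrier less the 3,5-difluorophenyl member's, stays at -2.9 kcal/mol: unchanged to the tenth. With 196 pairs of 106 reactions of this class counted, the median size of a barrier's move is 3.4 kcal/mol, that of a gap's move 0.5 kcal/mol; 1.0 kcal/mol or less is the move of eight gaps in ten; the order that is called at B3LYP-D3(BJ)/def2-SVP, in 151 pairs, stands at B3LYP-D3(BJ)/def2-TZVP in 140, is turned round in none and is too close to call in 11; the count takes in this pair too. Turning to a further pair of the class, what the gap is at B3LYP-D3(BJ)/def2-SVP serves as the estimate at B3LYP-D3(BJ)/def2-TZVP, and eight of ten stay within 1.0 kcal/mol of that; the barriers themselves move at least twice as far: 3.4 kcal/mol in the median against 0.5 kcal/mol; how true either level is lies outside these numbers. Worked on this pair: a move of 0.0 kcal/mol, within the allowance of 1.0 kcal/mol; the 4-fluorophenyl member has the lower barrier at B3LYP-D3(BJ)/def2-SVP and at B3LYP-D3(BJ)/def2-TZVP alike: the order holds.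

How often such an estimate holds was counted on some computed cases of the class; for further cases it may hold less often.

Outside that comparison, on the same geometries, the more reliable ωB97M-V/def2-TZVP gives barriers of 40.2 kcal/mol for the 3,5-difluorophenyl member and 37.7 kcal/mol for the 4-fluorophenyl member.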